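`CC(C)/[CH:2]=[S+:6]/[O-:7].CO[C:3](C)=[CH2:4]`

Swap the methoxy group on C3 for an ethoxy group: that is the one change between these two reactions. The methoxy member runs as `CC(C)/[CH:2]=[S+:6]/[O-:7].CO[C:3](C)=[CH2:4]>>CO[C@@:3]1(C)[C@@H:2](C(C)C)[S:6][O:7][CH2:4]1`. The ethoxy member starts from the same dipole, `CC(C)/C=[S+]/[O-]`, and takes the alkene `C=C(C)OCC` as its partner.

Read the drawing. C2 bonds to C3 and O7 bonds to C4, and a five-membered ring closes through C3, C2, S6, O7 and C4. C2-S6 drops to a single bond, and so does C3-C4. The oxygen of the varied group stands directly on C3, an atom that gains a bond in this step. The added carbon sits at the outer end of that group.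

How high is the barrier in each member, and what does one added carbon do to it? What happens at C2-C3, the new bond on the atom carrying the group, and at O7-C4, the new bond at the methylene end of the alkene?

Start with the barrier. Here, energies are given in electronic energy at ωB97M-V/def2-TZVP//B3LYP-D3(BJ)/def2-SVP in the gas phase and a barrier is counted from the separated molecules, unless something else is named. In the calculation, from the methoxy member to the ethoxy member the barrier in electronic energy above the separated molecules at ωB97M-V/def2-TZVP//B3LYP-D3(BJ)/def2-SVP in the gas phase goes up by 1.4 kcal/mol, from 29.1 kcal/mol to 30.5 kcal/mol.

Now look at each transition state. The methoxy one has its reacting atoms in a ring of five atoms and is exo. Endo and exo go by the alkene's methyl group here, and not by its ether group. The ethoxy one has a ring of five atoms and is exo.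

To follow the two new bonds, C2-C3 and then O7-C4, one convention is needed: bond orders are Wiberg bond orders in the IAO basis, at B3LYP-D3(BJ)/def2-SVP. Setting the optimised structures side by side, the two members are about the same in the C2-C3 distance, the O7-C4 distance, the mean share of their change in bond order that the two forming bonds have made and the synchronicity, all at the transition state. Within the ethoxy member, at the transition state of the ethoxy member, C2-C3 and O7-C4 are about equally far along.

How far along the path do these structures stand? In the calculation, the transition state is early in both members.

Where does the step end? The methoxy member gives `CO[C@]1(C)COS[C@@H]1C(C)C` and the ethoxy member gives `CCO[C@@]1(C)COS[C@H]1C(C)C`. For these products, the reaction energy in electronic energy between the separate, relaxed molecules of the two sides at ωB97M-V/def2-TZVP//B3LYP-D3(BJ)/def2-SVP in the gas phase for the methoxy member, -26.5 kcal/mol, and that for the ethoxy member, -27.1 kcal/mol, are about the same.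

Last come the barriers from the calculation that supplied the geometries. The barrier in electronic energy above the separated molecules at B3LYP-D3(BJ)/def2-SVP in the gas phase for the methoxy member, 16.4 kcal/mol, and that for the ethoxy member, 16.8 kcal/mol, are about the same.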